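How high is the barrier for this loss of carbon dioxide, and how far does the number depend on the level of theory?

Begin with the bonds, in `O=[N+]([O-])[C@H]1C[C@H:4]2[C:6](=O)[O:9][C@@H:7]1[CH:3]=[CH:5]2>>O=[C:6]=[O:9].O=[N+]([O-])[C@H]1C[CH:4]=[CH:5][CH:3]=[CH:7]1`: C4-C6 and C7-O9 have to break. In the reactant, C4 and C7 are joined by three bridges of two atoms each: C6 and O9, then C5 and C3, then a methylene group and the carbon that bears the nitro group. C6 also carries a carbonyl oxygen. With the two bonds gone, the bridge of C6 and O9 leaves as carbon dioxide, and O9-C6 rises to a double bond. The ring left behind has six atoms. In it, C4-C5 rises to a double bond, C3-C7 rises to a double bond, and C5-C3 drops to a single bond. The nitro group stays on the carbon next to C7. As drawn, from left to right, this step is a retro-Diels-Alder loss of carbon dioxide from the bicyclic adduct of a 2-pyrone and an alkene.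

The saddle point and the minima on both sides were optimised at B3LYP-D3(BJ)/def2-SVP in the gas phase, and every other level here is a single point on those geometries. Two questions are open. How high does the saddle point stand above the reactant? How far does that number differ from level to level? Unless the sentence names something else, read every energy as electronic energy at B3LYP-D3(BJ)/def2-SVP in the gas phase and every barrier as measured from the reactant at its lowest located minimum.

Start with the geometry's own level, where the calculation has a barrier of 32.0 kcal/mol at B3LYP-D3(BJ)/def2-SVP in the gas phase, in electronic energy, above the reactant at its lowest located minimum. Take away the dispersion term and the next level has a barrier of 32.6 kcal/mol at B3LYP/def2-SVP//B3LYP-D3(BJ)/def2-SVP in the gas phase, in electronic energy, above the reactant at its lowest located minimum. Then the basis set changes, and the computed value is a barrier of 32.3 kcal/mol at B3LYP/6-31G(d)//B3LYP-D3(BJ)/def2-SVP in the gas phase, in electronic energy, above the reactant at its lowest located minimum. The remaining level brings another functional and another basis set, with a barrier of 39.4 kcal/mol at ωB97M-V/def2-TZVP//B3LYP-D3(BJ)/def2-SVP in the gas phase, in electronic energy, above the reactant at its lowest located minimum.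

Now the two sides of the equation, in the same order of levels. Where do carbon dioxide and the six-membered ring lie against the reactant? The geometry's own level has a reaction energy of -6.4 kcal/mol at B3LYP-D3(BJ)/def2-SVP in the gas phase, in electronic energy, between the separate, relaxed molecules of the two sides. Next stands a reaction energy of -12.0 kcal/mol at B3LYP/def2-SVP//B3LYP-D3(BJ)/def2-SVP in the gas phase, in electronic energy, between the separate, relaxed molecules of the two sides. After that comes a reaction energy of -10.2 kcal/mol at B3LYP/6-31G(d)//B3LYP-D3(BJ)/def2-SVP in the gas phase, in electronic energy, between the separate, relaxed molecules of the two sides. The remaining level has a reaction energy of -4.3 kcal/mol at ωB97M-V/def2-TZVP//B3LYP-D3(BJ)/def2-SVP in the gas phase, in electronic energy, between the separate, relaxed molecules of the two sides.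

Back to the barrier, and to the shifts against the geometry's own level. The dispersion term comes up for the first comparison: at B3LYP-D3(BJ)/def2-SVP, in electronic energy, the D3(BJ) dispersion term moves the barrier, counted from the reactant at its lowest located minimum, by 0.6 kcal/mol: the two values count as about the same. For the change of basis set, going from B3LYP-D3(BJ)/def2-SVP to B3LYP/6-31G(d)//B3LYP-D3(BJ)/def2-SVP, in electronic energy in the gas phase, moves the barrier, counted from the reactant at its lowest located minimum, by 0.3 kcal/mol: the two values count as about the same (this shift includes the effect of dropping the dispersion correction). And for the remaining level, going from B3LYP-D3(BJ)/def2-SVP to ωB97M-V/def2-TZVP//B3LYP-D3(BJ)/def2-SVP, in electronic energy in the gas phase, raises the barrier, counted from the reactant at its lowest located minimum, by 7.4 kcal/mol.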